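What can be read off the drawings before any energy is known? In `C[C:9]#[N+:3][O-:2]` the carbon C9 carries a methyl group and is joined to N3, which bears the formal positive charge, while the terminal O2 bears the negative one. In `C[C:5](C)=[CH2:4]` the carbon C5 carries two methyl groups and C4 is a plain methylene end. The product `C[C:9]1=[N:3][O:2][C:5](C)(C)[CH2:4]1` contains a ring of five atoms. To get there, C9-C4 forms and O2-C5 forms, so the oxygen ends up on the carbon with the two methyl groups.

How high should the climb be? The forecaster reasoned that the main cost would be bending the linear three-atom unit and deforming the alkene carbons. It reasoned that the methyl groups on the alkene would help the interaction between the partners somewhat, and that the pair of methyl groups beside the new bond to oxygen would take some of that help back. For the reaction energy, the forecaster argued that two new single bonds in a ring should outweigh the lost pi bonding, and that the loss of charge separation should add to the release.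

Which convention is meant when a barrier is quoted? For this text, what follows is electronic energy at ωB97M-V/def2-TZVP on geometries from B3LYP-D3(BJ)/def2-SVP in the gas phase wherever nothing else is named, with each barrier counted from the separated molecules. The saddle point then has a barrier in electronic energy above the separated molecules at ωB97M-V/def2-TZVP//B3LYP-D3(BJ)/def2-SVP in the gas phase that comes to 13.8 kcal/mol. On this number, the blind forecast of 12.5 kcal/mol for the barrier in electronic energy above the separated molecules at ωB97M-V/def2-TZVP//B3LYP-D3(BJ)/def2-SVP in the gas phase came out 1.3 kcal/mol too low, which counts as a hit. The two sides of the equation are separated by a -51.0 kcal/mol reaction energy in electronic energy between the separate, relaxed molecules of the two sides at ωB97M-V/def2-TZVP//B3LYP-D3(BJ)/def2-SVP in the gas phase. The blind forecast of -46.0 kcal/mol for the reaction energy in electronic energy between the separate, relaxed molecules of the two sides at ωB97M-V/def2-TZVP//B3LYP-D3(BJ)/def2-SVP in the gas phase came out 5.0 kcal/mol too high.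

From where else can the same saddle point be counted? The two partners form a complex on the way, and from it the calculation finds a barrier in electronic energy above the complex of the two partners at ωB97M-V/def2-TZVP//B3LYP-D3(BJ)/def2-SVP in the gas phase that comes to 18.7 kcal/mol.

What do other levels make of the same geometries? Side by side, with the saddle point and the minima on both sides kept as optimised at B3LYP-D3(BJ)/def2-SVP, the barrier in electronic energy above the separated molecules in the gas phase comes to 9.4 kcal/mol at B3LYP-D3(BJ)/def2-SVP, 9.8 kcal/mol at PBE0-D3(BJ)/def2-SVP, 11.8 kcal/mol at PBE0-D3(BJ)/def2-TZVP and 13.8 kcal/mol at ωB97M-V/def2-TZVP. Against the level of the geometry itself, going from B3LYP-D3(BJ)/def2-SVP to PBE0-D3(BJ)/def2-SVP//B3LYP-D3(BJ)/def2-SVP, in electronic energy in the gas phase, moves the barrier, counted from the separated molecules, by 0.4 kcal/mol, which counts as about the same. With the triple-zeta basis, going from B3LYP-D3(BJ)/def2-SVP to PBE0-D3(BJ)/def2-TZVP//B3LYP-D3(BJ)/def2-SVP, in electronic energy in the gas phase, raises the barrier, counted from the separated molecules, by 2.4 kcal/mol.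

What does a surrounding medium do? For acetonitrile, going from the gas phase to a conductor-like polarizable continuum model of acetonitrile at B3LYP-D3(BJ)/def2-SVP, in electronic energy, raises the barrier, counted from the separated molecules, by 1.8 kcal/mol, and going from the gas phase to the SMD (solvation model based on density) continuum model of acetonitrile at B3LYP-D3(BJ)/def2-SVP, in electronic energy, raises the barrier, counted from the separated molecules, by 1.7 kcal/mol. For toluene, going from the gas phase to a conductor-like polarizable continuum model of toluene at B3LYP-D3(BJ)/def2-SVP, in electronic energy, moves the barrier, counted from the separated molecules, by 1.0 kcal/mol, which counts as about the same, and going from the gas phase to the SMD (solvation model based on density) continuum model of toluene at B3LYP-D3(BJ)/def2-SVP, in electronic energy, raises the barrier, counted from the separated molecules, by 1.6 kcal/mol.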